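`Clc1ccc(O[CH2:3][C:1](=[O:5])[NH:6][c:7]2c3ccccc3[nH][c:4]2-c2ccccc2)cc1`

We begin with the rings: a chlorophenyl ring carries an ether oxygen at the position opposite its chlorine, and that oxygen leads through a methylene, C3, to the carbonyl carbon C1. C1 holds the amide nitrogen N6, and N6 sits on C7 of an indole, a pyrrole ring fused to a benzene ring. The neighbouring ring carbon C4 carries a phenyl ring. Here is the whole molecule on the board: `Clc1ccc(O[CH2:3][C:1](=[O:5])[NH:6][c:7]2c3ccccc3[nH][c:4]2-c2ccccc2)cc1`

The moving part is C1-N6, the link between the carbonyl carbon and the amide nitrogen. The step is a turn around the carbon-nitrogen bond of an N-aryl amide. We mark O5 on C1 and H6 on N6, and we follow those atoms through the turn. H6 and C7 trade places: H6 is on the side of O5 in the form it leaves, C7 in the form it reaches.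

The forecaster took the start for the less favoured cis-type amide, with the indolyl ring beside the methylene, took the end for the usual trans-type amide, and expected the motion to run downhill. The forecaster credited the end form with several gains: the bulky, twisted indole moved away from the aryloxymethyl arm, H6 could point at the ether oxygen in a compact hydrogen-bonded contact worth more in the gas phase, and the ring edge could rest near O5 without strain. The barrier, in this reasoning, came from breaking the overlap between the nitrogen lone pair and the carbonyl. The forecaster allowed that the electron-rich indole shared that lone pair only in part, as the neighbouring phenyl and the fused benzo edge twisted the ring. The electron-withdrawing aryloxy group, the forecaster judged, made the carbonyl a little more demanding and strengthened the partial double bond. The climb from the start then came out as the climb from the stable end form minus the downhill gain. At the saddle, the forecaster pictured the nitrogen pyramidalizing, the lone pair leaving the carbonyl, and C1-N6 stretching toward a single bond.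

Now the board gets the calculation. The geometries and energies rest on OrbMol v2 (a neural network potential). We read the moving bond first, then work outward from it. C1-N6 is 1.37 Å in the form it leaves, 1.45 Å in the transition state and 1.37 Å in the form it reaches. The forecast of 1.44 Å for the axis at the saddle point turned out 0.01 Å too short. The total of the bond angles around N6 is 359° in the form it leaves, about 330° at the transition state and 360° in the form it reaches. In the form it leaves the dihedral angle O5-C1-N6-H6 is about -5°, at the transition state 62°, in the form it reaches about 180°. The torsion angle O5-C1-N6-C7 is about -175° in the form it leaves, -59° at the saddle and about 0° in the form it reaches. At the saddle point H6 and C7 straddle the carbonyl plane and lean toward O5. Our chalk travels on along the chain and the indole. At the saddle point C1-C3 is 1.51 Å; it is 1.53 Å in the form it leaves and 1.53 Å in the form it reaches. The tilt about N6-C7, counted from flat, moves from about 70° through about 85° in the transition state to about 70°.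

We put the geometry aside and take up the energies. Counting starts at the starting form, in gas-phase electronic energy, except where stated. The step crosses a 14.8 kcal/mol barrier in electronic energy. A single starting conformer lies behind the barrier. The forecast now meets that figure. For the barrier in electronic energy the guess stood at 13.0 kcal/mol, 1.8 kcal/mol too low. On the next line we write a barrier of 15.0 kcal/mol in free energy at 298 K, Grimme's treatment of low modes. Then we write down the far end of the arrow. The end lies 1.2 kcal/mol above the start in electronic energy. The forecast of -4.0 kcal/mol for the end minus the start in electronic energy came out 5.2 kcal/mol too low. The free energy of the step at 298 K comes to 0.9 kcal/mol. We also note 13.6 kcal/mol in electronic energy for the reverse step. The potential was trained to match ωB97M-V with def2-TZVPD. We finish by writing a line beneath the arrow. Just one of the two paths over the top was calculated.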